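How high is the barrier when two linked rings pass each other? We put molecule A on the board, `[cH:9]1ccc[c:3]([OH:6])[c:1]1-[c:10]1[c:4](c(SC(C)C)[s:11][c:5]1[C:2](=O)[O:7]CC)[C:12]#N`, and beside it molecule B, `c1c(cccc1)-c1[nH]c(=O)[c:21]([c:19]([cH:16]1)-[c:17]1[cH:22]c(cc[c:13]1[OH:18])C)[C:20]#N`. The step, each time, is a biaryl-type turn through the plane. We read the drawings together: each holds a benzene ring with a hydroxy group beside the moving bond, and each partner ring carries a cyano group beside that bond. The difference sits first in the partner ring, five-membered with sulfur in molecule A, six-membered with a ring nitrogen and a carbonyl in molecule B. It sits also on the flank opposite the cyano group, with an ester in molecule A against a ring hydrogen in molecule B. Further out, molecule A carries an isopropyl sulfide on its partner ring, and molecule B has a phenyl group on its partner ring and a methyl group on its benzene ring. OrbMol v2 (a neural network potential) supplied geometries and energies. We take the five-membered case first and walk through the turn. Around C10-C1 of molecule A, C5 bears an acyl carbon, C4 bears a cyano group, C3 bears a hydroxy group and C9 bears a hydrogen. At the top C5 of molecule A faces C9 and C4 faces C3. The twist about C10-C1 of molecule A moves from about 60° through 2° at the top to about 65°. At the top the torsion angle C5-C10-C1-C3 of molecule A comes to 176°. At the top, where C5 of molecule A meets C9, C2···H9 is down to 2.14 Å. At the top, where C4 of molecule A meets C3, C12···O6 is down to 2.48 Å. At the top C10-C1 of molecule A comes to 1.50 Å; it is 1.48 Å at the outset and 1.48 Å at the finish. At the top the angle C10-C1-C9 of molecule A comes to 120°; it is 122° at the outset and 121° at the finish. We keep an eye on the ester as well: a turn about C2-C5 of molecule A comes with the motion. The potential was trained to match ωB97M-V with def2-TZVPD. Now we turn from the geometry to the energy. Gas-phase electronic energy is meant, counted from the starting minimum. We find a climb of 18.6 kcal/mol to the saddle point for molecule A. One starting conformer of each molecule was followed. The end of molecule A lies at 0.1 kcal/mol against the start, which counts as level. We move to the second drawing and walk through it in the same order. Around C17-C19 of molecule B, C21 bears a cyano group, C16 bears a hydrogen, C13 bears a hydroxy group and C22 bears a hydrogen. Going through the plane brings C13 of molecule B past C16 and C22 past C21. At the top the twist of one ring against the other of molecule B comes to 0°; it is about 55° at the outset and about 55° at the finish. The torsion C13-C17-C19-C21 of molecule B measures 180° at the top. On the edge where C13 of molecule B faces C16, the closest contact at the top is O18···H16 at 1.94 Å. Where C22 of molecule B passes C21, H22···C20 closes to 2.07 Å at the top. C17-C19 of molecule B is 1.48 Å at the outset, 1.50 Å at the top and 1.48 Å at the finish. At the outset the angle C17-C19-C21 of molecule B is 121°, at the top 125°, at the finish 121°. The board now gives a 9.2 kcal/mol barrier for molecule B. The end of molecule B lies at 0.3 kcal/mol against the start, which counts as level. A single saddle point was located for each molecule, and others may exist. We set the two results side by side. Molecule A has the higher barrier, 9.4 kcal/mol above that of molecule B. We keep the two partner rings from the board in view. These are different molecules, so a gap in barrier need not come from the axis alone.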